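`Clc1ccc([N:2]=[N+:1]=[N-:4])cc1.C/[CH:6]=[CH:8]\CC#N`

The ring in which the bonds change holds five atoms at the saddle point, namely N2, N1, N4, C8 and C6, in the reaction `Clc1ccc([N:2]=[N+:1]=[N-:4])cc1.C/[CH:6]=[CH:8]\CC#N>>C[C@H:6]1[N:2](c2ccc(Cl)cc2)[N:1]=[N:4][C@H:8]1CC#N`. As drawn, from left to right, this step is a 1,3-dipolar cycloaddition of an azide to an alkene.

Which atoms meet which? In the drawn azide, N2 carries the chlorophenyl ring, N1 the formal positive charge and N4 the formal negative charge. In the drawn alkene, C6 carries the methyl group, and C8 carries a methylene group that bears the cyano group. The product joins N2 to C6 and N4 to C8, so two bonds form: N2-C6 and N4-C8. As drawn, C6-C8 drops to a single bond, and N2-N1 drops to a single bond. Both formal charges are gone from the drawn product.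

Where do the structures come from? The saddle point and the minima on both sides were optimised at B3LYP-D3(BJ)/def2-SVP, and every other level named here is a single point on those structures.

How high is the barrier at the level of the geometry, and what is the energy of the whole step? Unless something else is named, barriers are counted from the separated molecules and given in electronic energy, in the gas phase, at B3LYP-D3(BJ)/def2-SVP. For the saddle point, the calculation arrives at a barrier that comes to 11.6 kcal/mol above the separated molecules, in electronic energy at B3LYP-D3(BJ)/def2-SVP in the gas phase. The step as a whole comes out with a reaction energy that comes to -29.5 kcal/mol between the separate, relaxed molecules of the two sides, in electronic energy at B3LYP-D3(BJ)/def2-SVP in the gas phase.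

How far does the number for this one saddle point differ from level to level, and in which direction? Does the reaction energy differ too? Take M06-2X/6-311+G(d,p) next. Its single point yields a barrier that comes to 16.8 kcal/mol above the separated molecules, in electronic energy at M06-2X/6-311+G(d,p)//B3LYP-D3(BJ)/def2-SVP in the gas phase. For the whole step there stands a reaction energy that comes to -33.5 kcal/mol between the separate, relaxed molecules of the two sides, in electronic energy at M06-2X/6-311+G(d,p)//B3LYP-D3(BJ)/def2-SVP in the gas phase. With B3LYP-D3(BJ)/def2-SVP as the reference, M06-2X/6-311+G(d,p)//B3LYP-D3(BJ)/def2-SVP gives a barrier, counted from the separated molecules, that is 5.2 kcal/mol higher, in electronic energy in the gas phase.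

What remains is PBE0-D3(BJ)/def2-TZVP, again on the same structures. What does it give? Its single point yields a barrier that comes to 15.0 kcal/mol above the separated molecules, in electronic energy at PBE0-D3(BJ)/def2-TZVP//B3LYP-D3(BJ)/def2-SVP in the gas phase. For the whole step there stands a reaction energy that comes to -32.0 kcal/mol between the separate, relaxed molecules of the two sides, in electronic energy at PBE0-D3(BJ)/def2-TZVP//B3LYP-D3(BJ)/def2-SVP in the gas phase. With B3LYP-D3(BJ)/def2-SVP as the reference, PBE0-D3(BJ)/def2-TZVP//B3LYP-D3(BJ)/def2-SVP gives a barrier, counted from the separated molecules, that is 3.4 kcal/mol higher, in electronic energy in the gas phase.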